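Start at the ethyl end of `O=C1COc2c(N1)c[c:5](cc2)-[c:2]1cc(C(F)(F)F)[n:7][n:6]1-[c:4]1[c:8](ccc[cH:3]1)CC`, compound P. From the ethyl group you step onto the benzene ring at C8, move to the neighbouring C4, and arrive at N6-C4, the bond into a pyrazole ring. That pyrazole carries a trifluoromethyl group on its far side, and a benzoxazinone ring system hangs from it through C5. Now walk `c1cc(C)cc2[n:15][c:11]([c:10]([CH2:14]N(C)C)n12)-[c:9]1[cH:12]ccc([c:16]1F)Br`, compound Q, from its bromine end. The bromine sits on a benzene ring, and the path runs through C16 to C9, then across C11-C9 into an imidazole ring fused to a methylated pyridine ring. What do these axes share? In each the step is a rotation about the bond that joins two aromatic rings, through the plane. Each axis leaves a benzene ring and enters a nitrogen-bearing ring, yet N6-C4 enters through a ring nitrogen, whereas C11-C9 enters through a ring carbon. Both geometries and energies stem from OrbMol v2, which is a neural network potential. Take compound P and look around its axis. Next to the axis of compound P, C2 bears an aryl ring, N7 is bare, C8 bears a methylene carbon and C3 bears a hydrogen. In the flat form of compound P C2 lines up with C3, and N7 with C8. Where C2 of compound P passes C3, the nearest approach is C5···H3 at 2.20 Å. A turn about C2-C5 of compound P comes with the motion. The twist of one ring against the other of compound P is about 60° in the starting form, 1° at the top of the barrier and about 65° in the final form. What does the climb cost? Barriers start from the starting form, as gas-phase electronic energy. The calculation gives an 11.2 kcal/mol barrier for compound P. A single starting conformer stands behind each barrier. The end of compound P lies at 0.8 kcal/mol against the start, which counts as level. Now turn to compound Q, where a dimethylamino group hangs from the side chain. Next to the axis of compound Q, N15 is bare, C10 bears a methylene carbon, C12 bears a hydrogen and C16 bears a fluorine. At the top of the barrier C10 of compound Q faces C12 and N15 faces C16. On the edge where C10 of compound Q faces C12, the closest contact at the top of the barrier is H14···H12 at 1.98 Å. At the top of the barrier the angle between the two ring planes of compound Q comes to 8°; it is about 45° in the starting form and about 80° in the final form. And the climb here? You read a 4.9 kcal/mol barrier for compound Q. The second minimum of compound Q sits 1.5 kcal/mol above the first. The potential imitates ωB97M-V/def2-TZVPD. Now set the pair side by side. From compound Q to compound P the barrier goes up by 6.3 kcal/mol. What does that gap tell you about the axis? These are different molecules, so a gap in barrier need not come from the axis alone. How many routes over the top are there? Each molecule has a single computed saddle point here, and others may exist.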